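`C=[C:5](/[C:7](O)=[CH:3]\[CH3:9])[CH2:8]C`

The ring in which the bonds of this step change has six atoms at the saddle point, C8, C5, C7, C3, C9 and H9, and the step is drawn as `C=[C:5](/[C:7](O)=[CH:3]\[CH3:9])[CH2:8]C>>C[CH3:8].C=[C:5]=[C:7](O)[CH:3]=[CH2:9]`. This step is classed by the bonds that change in it: a carbon-hydrogen bond forms, a carbon-carbon bond breaks, a carbon-hydrogen bond breaks, two carbon-carbon single bonds become double bonds and a carbon-carbon double bond becomes a single bond; the other members are steps that start from one molecule, taken from two public data sets and computed anew, that share this pattern. In the steps of one class the same bonds change and the same ones share an atom; the members have at most 9 non-hydrogen atoms.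

The reactant is one open-chain molecule, a diene that is also an enol. Its two double bonds stand on either side of the single bond C5-C7: one joins C5 to an unlabelled methylene end, the other joins C7 to C3. C5 also bears an ethyl group, attached through its methylene carbon C8, whose neighbour is an unlabelled methyl carbon. C7 bears a hydroxyl group. C3 bears one hydrogen and the methyl carbon C9, and H9 is one of the three hydrogens on C9. As drawn, C5 and C9 lie cis across the double bond between C7 and C3.

In the step, the C9-H9 bond breaks, the C8-H9 bond forms and the C8-C5 bond breaks. In the same step, C7-C5 rises to a double bond, C9-C3 rises to a double bond and C7-C3 drops to a single bond. The products are ethane, whose carbon C8 now bears the former H9, and an allene in which C5 now carries two double bonds and C9 is a new methylene end.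

In this class one molecule passes through the saddle point; level, geometries and harmonic frequencies: B3LYP-D3(BJ)/def2-SVP; an ideal gas, 298.15 K, 1 atm; barriers count from the minimum at the reactant end of the path. The Gibbs free energy of activation is the electronic barrier plus the changes in zero-point energy and thermal enthalpy, plus the entropy term, which is minus the temperature times the change in entropy. This step's barrier: 88.3 kcal/mol in electronic energy, 83.1 kcal/mol in free energy; the correction is -5.2 kcal/mol. The class is counted over 30 steps: their median correction is -4.2 kcal/mol, and four in five of them fall between -5.5 kcal/mol and -2.7 kcal/mol; the step told here lies inside that range. To estimate a further step of this class, take 4.2 kcal/mol off its electronic barrier and expect to be within 1.5 kcal/mol, as for at least four in five counted steps. The rule's answer for this step is 84.1 kcal/mol, the calculated barrier 83.1 kcal/mol; they part by 1.0 kcal/mol: inside the margin.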